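The question asks how high the barrier of the step `[CH:1]#[N+:8][CH2-:6].N#CC[C:9]1=[CH:5]CCCC1>>N#CC[C@@:9]12CCCC[C@@H:5]1[CH2:6][N:8]=[CH:1]2` is, and what that number depends on.

On the left, C1 carries one hydrogen and is triple-bonded to N8, which bears the positive charge. N8 also carries C6, a methylene with the negative charge. The alkene `N#CC[C:9]1=[CH:5]CCCC1` is a six-membered ring with one double bond. In it, C9 carries a methylene that bears the cyano group, and C5 carries one hydrogen. Across the arrow two bonds form, C1-C9 and C6-C5, while C9-C5 drops to a single bond and C1-N8 drops to a double bond. The product `N#CC[C@]12C=NC[C@H]1CCCC2` holds a five-membered ring fused to the six-membered ring. The step drawn here, read from left to right, is a 1,3-dipolar cycloaddition of a nitrile ylide to an alkene.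

From these structures the forecaster expected a reactive ylide, since no aryl or ester group would delocalise its charge. That should keep the barrier down and should release much energy, since two new single bonds would replace two pi bonds and the formal charges would vanish. The forecaster reasoned that the cyano group would give the alkene almost no activation, sitting one methylene away from C9. It reasoned that C9 would become a quaternary centre and that the neighbouring ring carbons would push against the ylide, so the barrier should sit somewhat higher on that account. The forecaster judged that the substituted alkene and the new fused frame would trim the energy released slightly.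

For what follows, energies are given in electronic energy at ωB97M-V/def2-TZVP//B3LYP-D3(BJ)/def2-SVP in the gas phase and a barrier is counted from the separated molecules, unless something else is named. The calculation finds a 9.5 kcal/mol barrier above the separated molecules, in electronic energy at ωB97M-V/def2-TZVP//B3LYP-D3(BJ)/def2-SVP in the gas phase. The blind forecast of 12.0 kcal/mol for the barrier in electronic energy above the separated molecules at ωB97M-V/def2-TZVP//B3LYP-D3(BJ)/def2-SVP in the gas phase proved 2.5 kcal/mol too high.

The same saddle point can be taken through other levels of theory. On the geometries optimised at B3LYP-D3(BJ)/def2-SVP, the saddle point's and those of the minima on both sides, the barrier in electronic energy above the separated molecules in the gas phase comes to 6.5 kcal/mol at B3LYP-D3(BJ)/def2-SVP, 14.4 kcal/mol at B3LYP/6-31G(d), 8.9 kcal/mol at B3LYP-D3(BJ)/def2-TZVP, 9.8 kcal/mol at ωB97X-D/6-311+G(d,p) and 9.5 kcal/mol at ωB97M-V/def2-TZVP. Each of these barriers can also be read as a shift from the level that gave the geometries. From B3LYP-D3(BJ)/def2-SVP to B3LYP/6-31G(d)//B3LYP-D3(BJ)/def2-SVP the barrier, counted from the separated molecules, rises by 7.9 kcal/mol; both barriers are in electronic energy in the gas phase. Likewise, from B3LYP-D3(BJ)/def2-SVP to B3LYP-D3(BJ)/def2-TZVP//B3LYP-D3(BJ)/def2-SVP the barrier, counted from the separated molecules, rises by 2.4 kcal/mol; both barriers are in electronic energy in the gas phase. In the same way, from B3LYP-D3(BJ)/def2-SVP to ωB97X-D/6-311+G(d,p)//B3LYP-D3(BJ)/def2-SVP the barrier, counted from the separated molecules, rises by 3.3 kcal/mol; both barriers are in electronic energy in the gas phase.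

That leaves where the step leads. The path has a reaction energy of -65.2 kcal/mol between the minima at the two ends of the path, in electronic energy at ωB97M-V/def2-TZVP//B3LYP-D3(BJ)/def2-SVP in the gas phase. It also has a reaction energy of -57.9 kcal/mol between the minima at the two ends of the path, in electronic energy at B3LYP-D3(BJ)/def2-SVP in the gas phase. The step further has a reaction energy of -72.5 kcal/mol between the separate, relaxed molecules of the two sides, in electronic energy at ωB97M-V/def2-TZVP//B3LYP-D3(BJ)/def2-SVP in the gas phase. The blind forecast of -55.0 kcal/mol for the reaction energy in electronic energy between the separate, relaxed molecules of the two sides at ωB97M-V/def2-TZVP//B3LYP-D3(BJ)/def2-SVP in the gas phase proved 17.5 kcal/mol too high.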